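In `C=[C:4]([CH:7]=O)/[CH:2]=[C:1](/N)[CH3:8]>>C=[C:4]=[CH:2][C:1](N)=[CH2:8].O=[CH2:7]`, C1 bears an amino group and the methyl carbon C8, C4 bears the formyl carbon C7 and a terminal methylene, and C2, with one hydrogen, links C1 to C4. A class here gathers steps in which the same bonds change; in this step a carbon-hydrogen bond forms, a carbon-carbon bond breaks, a carbon-hydrogen bond breaks, two carbon-carbon single bonds become double bonds and a carbon-carbon double bond becomes a single bond; its fellow members are steps that start from one molecule, from two public data sets, recomputed here. In the steps of one class the same bonds change and the same ones share an atom; the members have at most 9 non-hydrogen atoms. The reactant is a single open-chain molecule. Its carbon-carbon double bonds are C1-C2 and the one from C4 to the terminal methylene, and C4-C2 is the single bond between them. As drawn, C8 stands on the same side of C1-C2 as C4, with the amino group on the opposite side. H8 is one of the three hydrogens on C8. In the step, C7-H8 forms, C8-H8 breaks and C4-C7 breaks. C8-C1 rises to a double bond, C1-C2 drops to a single bond and C4-C2 rises to a double bond. At the saddle point the reacting atoms C7, H8, C8, C1, C2 and C4 form a ring of six atoms. The products are two molecules: formaldehyde, `[CH2:7]=O`, in which C7 now bears the former H8, and the allene `C=[C:4]=[CH:2][C:1](=[CH2:8])N`, in which C4 is double-bonded to both C2 and its methylene and C8 is a methylene end on C1. In this class one molecule passes through the saddle point; level, geometries and harmonic frequencies: B3LYP-D3(BJ)/def2-SVP, gas phase; both barriers count from the minimum at the reactant end of the path. Vibrations keep half a quantum each even at absolute zero: the zero-point energy; its change on the way to the saddle point goes into the barrier. In electronic energy the barrier is 68.4 kcal/mol, with zero-point energy 64.3 kcal/mol: this step's correction comes to -4.1 kcal/mol. 30 steps counted for the class: a median correction of -4.6 kcal/mol, four in five between -5.7 kcal/mol and -3.9 kcal/mol; this step's correction lies inside that range. Taking 4.6 kcal/mol off the electronic barrier of each of these steps gave the one with zero-point energy to within 1.1 kcal/mol in at least four cases in five: the margin to keep. 68.4 kcal/mol less 4.6 kcal/mol leaves 63.8 kcal/mol; computed: 64.3 kcal/mol; the gap, 0.5 kcal/mol, lies inside the margin.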